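`C[CH:9]=[C:5]=O.O=[N+]([O-])c1cccc([CH:8]=[O:2])c1>>C[C@H:9]1[C:5](=O)[O:2][C@H:8]1c1cccc([N+](=O)[O-])c1`

`O=[C:5]=[CH:9]Br.O=[N+]([O-])c1cccc([CH:8]=[O:2])c1>>O=[N+]([O-])c1cccc([C@@H:8]2[C@H:9](Br)[C:5](=O)[O:2]2)c1`

The two reactions shown share their class: either one, taken from left to right as drawn, is a [2+2] cycloaddition of a ketene with a carbonyl compound to a beta-lactone.

The methyl member carries a methyl group on C9 where the bromo member carries a bromine atom, and that is the single change between the two drawings. On the left-hand side of each reaction stand two separate molecules: a ketene and the same aldehyde. In the ketene, C9 is doubly bonded to C5, and C5 is doubly bonded to an oxygen atom. The aldehyde is a benzene ring with a nitro group meta to the formyl group, whose carbon C8 is doubly bonded to its oxygen O2. On the right-hand side of each reaction stands one molecule, a beta-lactone. Its ring is four-membered, with three carbon atoms and one oxygen atom. Read round that ring, the atoms run C9, C5, O2, C8 and back to C9. The right-hand side has two bonds that the left-hand side lacks: C9-C8 and C5-O2 are new bonds. C9-C5 drops to a single bond, and C8-O2 drops to a single bond. The changed group sits directly on C9, an atom whose bonds change, on both sides. On the left-hand side, C9 is the end of the ketene, bonded to C5, the changed group and one hydrogen atom. On the right-hand side, C9 is a ring carbon that also holds C8. From the changed group, C5 lies two bonds away on both sides, and C8 lies two bonds away on the right-hand side.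

Only the medium changes; the reaction energies stay electronic and at B3LYP-D3(BJ)/def2-SVP; reaction energies are ranked with their signs, the more negative being the lower, and not ranked at 1.0 kcal/mol or less apart; a reaction energy is, for both members, the difference between the separate, relaxed molecules of the two sides, left-hand side subtracted from right-hand side; in the solvent model no structure is relaxed again: reactants and products stand as optimised in the gas phase.

In the gas phase, -30.7 kcal/mol is computed as the reaction energy of the methyl member, -31.7 kcal/mol as that of the bromo member, 1.0 kcal/mol from each other: no lower member is named.

The reaction energies in a conductor-like polarizable continuum model of acetonitrile are -31.3 kcal/mol (the methyl member) and -32.7 kcal/mol (the bromo member), so that the bromo member lies 1.4 kcal/mol lower.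

Run the bromo member's reaction forwards and the methyl member's backwards, on paper: the energy of that exchange is the bromo member's reaction energy less the methyl member's.

Putting the conductor-like model of acetonitrile in place of the gas phase shifts the methyl member's reaction energy by -0.6 kcal/mol and the bromo member's by -1.0 kcal/mol; the difference was -1.0 kcal/mol and becomes -1.4 kcal/mol: a change of 0.4 kcal/mol.

From 357 reactions of this class 461 pairs were formed and counted: the median sizes are 0.5 kcal/mol for the shift of a reaction energy and 0.3 kcal/mol for the change of a difference; in eight pairs out of ten the change stays at 0.8 kcal/mol or less; a lower member can be named in the gas phase in 393 pairs: in the conductor-like model of acetonitrile the same member is lower in 383, the other in none, and the call is too close in 10; this pair is one of the pairs counted for the class.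

Given a further pair from this class, no correction is applied: the difference in the gas phase is taken over in the conductor-like model of acetonitrile, and eight times out of ten that misses by 0.8 kcal/mol or less; of the 393 ranked pairs the ranking survives in 383; for a single reaction energy the median shift is 0.5 kcal/mol: above a difference's 0.3 kcal/mol, yet under twice that; what is measured is the change of medium, not the error of the continuum model.

This pair's own difference changes by 0.4 kcal/mol between the two settings, within the rule's 0.8 kcal/mol; the call is too close in the gas phase; in the conductor-like model of acetonitrile the lower reaction energy belongs to the bromo member.

How often such an estimate holds was counted on some computed cases of the class; for further cases it may hold less often.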